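Start with the drawing: `Fc1ccccc1[C:2]#[N+:1][S-:5].c1cc([C:7]#[CH:6])co1>>Fc1ccccc1-[c:2]1[n:1][s:5][c:7](-c2ccoc2)[cH:6]1`. On the left, C2 carries a benzene ring with fluorine on the ring carbon next to the one bonded to C2. C2 is triple-bonded to N1, which holds S5; N1 bears a formal plus charge and S5 a formal minus charge. On the alkyne, C7 carries a furan ring and C6 carries a hydrogen. The step drawn here, read from left to right, is a 1,3-dipolar cycloaddition of a nitrile sulfide to an alkyne. Two bonds form, C2-C6 and S5-C7, and the product is a five-membered ring with the fluorinated benzene ring on C2 and the furan ring on C7.

As a synthetic chemist, I want to ask two things. How high is the climb for this pair? And how far does that number differ from one level to another?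

The saddle point and the minima on both sides were optimised at B3LYP-D3(BJ)/def2-SVP, and every other level here is a single point on those structures. Energies are given in electronic energy at B3LYP-D3(BJ)/def2-SVP in the gas phase, unless something else is named, and a barrier is counted from the separated molecules. For this pair the calculation gives a 7.7 kcal/mol barrier in electronic energy above the separated molecules at B3LYP-D3(BJ)/def2-SVP in the gas phase, and the whole step comes with a reaction energy of -81.5 kcal/mol in electronic energy between the separate, relaxed molecules of the two sides at B3LYP-D3(BJ)/def2-SVP in the gas phase.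

Take first the level that keeps this basis set and changes the functional. It comes out with a 7.3 kcal/mol barrier in electronic energy above the separated molecules at PBE0-D3(BJ)/def2-SVP//B3LYP-D3(BJ)/def2-SVP in the gas phase and a reaction energy of -91.9 kcal/mol in electronic energy between the separate, relaxed molecules of the two sides at PBE0-D3(BJ)/def2-SVP//B3LYP-D3(BJ)/def2-SVP in the gas phase. Going from B3LYP-D3(BJ)/def2-SVP to PBE0-D3(BJ)/def2-SVP//B3LYP-D3(BJ)/def2-SVP, in electronic energy in the gas phase, moves the barrier, counted from the separated molecules, by 0.4 kcal/mol, which counts as about the same.

Now back to the first functional, on a different basis set and with no dispersion term. Here the step has a 15.1 kcal/mol barrier in electronic energy above the separated molecules at B3LYP/6-31G(d)//B3LYP-D3(BJ)/def2-SVP in the gas phase and a reaction energy of -74.0 kcal/mol in electronic energy between the separate, relaxed molecules of the two sides at B3LYP/6-31G(d)//B3LYP-D3(BJ)/def2-SVP in the gas phase. Going from B3LYP-D3(BJ)/def2-SVP to B3LYP/6-31G(d)//B3LYP-D3(BJ)/def2-SVP, in electronic energy in the gas phase, raises the barrier, counted from the separated molecules, by 7.4 kcal/mol.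

The last three levels share one functional and differ in basis set, and I take them in turn. The first of them yields an 11.8 kcal/mol barrier in electronic energy above the separated molecules at M06-2X/6-31G(d)//B3LYP-D3(BJ)/def2-SVP in the gas phase and a reaction energy of -83.9 kcal/mol in electronic energy between the separate, relaxed molecules of the two sides at M06-2X/6-31G(d)//B3LYP-D3(BJ)/def2-SVP in the gas phase. Going from B3LYP-D3(BJ)/def2-SVP to M06-2X/6-31G(d)//B3LYP-D3(BJ)/def2-SVP, in electronic energy in the gas phase, raises the barrier, counted from the separated molecules, by 4.0 kcal/mol.

The second yields a 12.8 kcal/mol barrier in electronic energy above the separated molecules at M06-2X/6-311+G(d,p)//B3LYP-D3(BJ)/def2-SVP in the gas phase and a reaction energy of -79.8 kcal/mol in electronic energy between the separate, relaxed molecules of the two sides at M06-2X/6-311+G(d,p)//B3LYP-D3(BJ)/def2-SVP in the gas phase. Going from B3LYP-D3(BJ)/def2-SVP to M06-2X/6-311+G(d,p)//B3LYP-D3(BJ)/def2-SVP, in electronic energy in the gas phase, raises the barrier, counted from the separated molecules, by 5.0 kcal/mol.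

The third yields a 13.5 kcal/mol barrier in electronic energy above the separated molecules at M06-2X/def2-TZVP//B3LYP-D3(BJ)/def2-SVP in the gas phase and a reaction energy of -80.6 kcal/mol in electronic energy between the separate, relaxed molecules of the two sides at M06-2X/def2-TZVP//B3LYP-D3(BJ)/def2-SVP in the gas phase. Going from B3LYP-D3(BJ)/def2-SVP to M06-2X/def2-TZVP//B3LYP-D3(BJ)/def2-SVP, in electronic energy in the gas phase, raises the barrier, counted from the separated molecules, by 5.8 kcal/mol.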